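Which bond moves first in this anion?

The step as drawn is `COc1cccc([CH2:1][C:5](=[O:8])[N-:4][O:7][C:9](C)=O)c1>>COc1cccc([CH2:1][N:4]=[C:5]=[O:8])c1.C[C:9](=O)[O-:7]`.

The step drawn here, read from left to right, is a Lossen rearrangement of an O-acyl hydroxamate anion to an isocyanate and a carboxylate ion.

Start with the left side. N4 carries the negative charge and sits between the carbonyl carbon C5 and O7, and O7 bears an acetyl group through C9. C1 is a methylene carbon, joined to C5 on one side and on the other to a benzene ring with a methoxy group in the meta position. Now the right side. C1 is bound to N4, and C5 is bound to N4 and O8 alone. O7 has left N4 and departs with C9 as acetate. Counted from the drawing, one bond forms and two break: C1-N4 forms, C1-C5 breaks and N4-O7 breaks. C5-N4 gains double-bond character. None of these bonds touches the ring.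

That leaves open questions for the bench chemist. Does C1 arrive at N4 while it still holds on to C5? Is N4-O7 gone by then, or still holding? Does any intermediate sit between the two ends?

The path has a single stage.

The saddle point shows lengths of 2.10 Å for C1-N4 and 1.78 Å for C1-C5 and 2.16 Å for N4-O7 at the transition state. By bond order is meant the Wiberg bond order in the IAO basis, by charge the IAO charge, at B3LYP-D3(BJ)/ma-def2-SVP (with p functions on hydrogen). The optimised structure has C1-N4 with a bond order of 0.27 at the transition state, C1-C5 with a bond order of 0.53 and N4-O7 with a bond order of 0.25.

How far has each bond come on its way? N4-O7 has made 73% of its change in bond order. C1-C5 has made 44% of its change in bond order, and C1-N4 has made 27% of its change in bond order.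

Back to the opening question. Along the path C1-N4 lags behind N4-O7, and N4-O7 is further along than C1-C5 at the transition state.

Where does the step stand overall? The three forming and breaking bonds have made 48% of their change in bond order on average at the transition state, and this is a central transition state.

Where does the negative charge go as N4-O7 stretches? The starting anion has N4 with a charge of -0.41 e at the reactant end of the path and O7 with a charge of -0.28 e. The saddle point has N4 with a charge of -0.31 e at the transition state and O7 with a charge of -0.58 e.

Now for the height of the climb, the number a synthetic chemist asks for. Here the level is ωB97M-V/def2-TZVP//B3LYP-D3(BJ)/ma-def2-SVP (with p functions on hydrogen) in a conductor-like polarizable continuum model of water, energies are told in electronic energy and a barrier is measured from the minimum at the reactant end of the path, save where something else is named; the geometries were optimised in that medium too. For this step the calculation gives a barrier that comes to 30.2 kcal/mol above the minimum at the reactant end of the path, in electronic energy at ωB97M-V/def2-TZVP//B3LYP-D3(BJ)/ma-def2-SVP (with p functions on hydrogen) in a conductor-like polarizable continuum model of water.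

Where does the step end? The isocyanate and acetate lie at a -27.8 kcal/mol reaction energy between the minima at the two ends of the path, in electronic energy at ωB97M-V/def2-TZVP//B3LYP-D3(BJ)/ma-def2-SVP (with p functions on hydrogen) in a conductor-like polarizable continuum model of water.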